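Which bonds must be made and broken between the labelled atoms of `C[C:3](=O)[OH:8].O[CH:7]=[CH2:2]>>C[C:3](=O)[C@@H:7](O)[CH2:2][OH:8]`, and what do two kinds of calculation on one set of geometries say of its barrier?

This step is classed by the bonds that change in it: a carbon-carbon bond forms, a carbon-oxygen bond forms, a carbon-oxygen bond breaks and a carbon-carbon double bond becomes a single bond; the other members are steps that start from two molecules, taken from a public data set and computed anew, that share this pattern. The sorting looks at the changing bonds and at which of them share an atom, at nothing beyond in the molecules; the members hold up to 10 non-hydrogen atoms.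

C3-C7 and O8-C2 have to be made, and C3-O8 has to be broken, while C7-C2 drops to a single bond. One molecule is acetic acid: its carboxyl carbon C3 carries a methyl group, a carbonyl oxygen and the hydroxyl oxygen O8, and O8 bears one hydrogen. The other molecule is vinyl alcohol, whose two alkene carbons differ: C7 bears a hydroxyl group and one hydrogen, and C2 is a methylene end with two hydrogens. The two molecules exchange partners across these atoms. The acyl carbon C3 attaches to the hydroxyl-bearing end C7, and the oxygen O8 parts from C3 and attaches to the methylene end C2. At the saddle point, the reacting atoms C3, C7, C2 and O8 form a ring of four atoms. The product is a single open chain of four carbons: C3 is now a ketone carbon bonded to C7, C7 is a stereocentre bearing its hydroxyl group, one hydrogen, C3 and C2, and C2 bears O8 as the hydroxyl group of a primary alcohol.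

Gas phase, electronic energies, barriers from the separated molecules; the geometries come from B3LYP-D3(BJ)/def2-SVP. This step's barrier is 63.3 kcal/mol at B3LYP-D3(BJ)/def2-SVP and 67.3 kcal/mol at ωB97M-V/def2-TZVP: it moves by +4.0 kcal/mol. The 179 steps of its class computed alike show +5.3 kcal/mol in the median for that change, eight of ten between +2.7 kcal/mol and +9.2 kcal/mol: this step lies inside that span. To estimate the barrier at ωB97M-V/def2-TZVP of a next step computed alike, take its barrier at B3LYP-D3(BJ)/def2-SVP, add the median of the class and keep 3.9 kcal/mol as allowance; eight of ten or more of the counted steps lay inside. If nothing is added, this step's barrier at B3LYP-D3(BJ)/def2-SVP is 4.0 kcal/mol off the one at ωB97M-V/def2-TZVP; with the median added the sum reads 68.6 kcal/mol and misses by 1.3 kcal/mol: within the allowance. This step belongs to the 179 steps counted.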